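Groups on the reacting atoms, as drawn: `N(c1[c:4]c(C)c(Cl)cc1OC)(C[CH:7]=[CH2:3])C(CN1C[C@@H](Oc2ccccc12)C(NC)=O)=O>>c1cccc2c1N(CC(N1c3[c:4](c(c(cc3OC)Cl)C)[C@@H:7]([CH2:3])C1)=O)C[C@H](C(=O)NC)O2`. C4 is the radical carbon of the aryl ring. One of its neighbours carries the methyl group and the other carries the amide nitrogen. The methoxy group sits on the other neighbour of that nitrogen-bearing carbon, and the chlorine sits next to the methyl-bearing carbon. The amide nitrogen also bears the allyl group, with one methylene between it and the inner alkene carbon C7. C3 is the terminal alkene carbon. One bond forms, C7-C4, and C3-C7 becomes single. In the product C3 is a radical carbon attached to C7.

The change drawn is an attack of an aryl radical on an allyl group that closes a five-membered ring.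

The forecaster reasoned that trading a reactive aryl radical for an alkyl radical should release energy. It expected an early transition state and an intrinsically small barrier. The forecaster thought the allyl chain would have to swing round into the plane of the radical orbital. It reasoned that this swing and the short tether should create the barrier. An early transition state should keep the forming bond long.

Geometry comes next. For the alkene, the computation yields C3-C7 measuring 1.32 Å at the start of the path. The optimised saddle point has a C7-C4 length of 2.27 Å in the transition state and C3-C7 at 1.35 Å at the saddle. The forecast of 2.30 Å for C7-C4 is 0.03 Å longer than the calculated value. Closing the ring gives C7-C4 at 1.52 Å at the path's product end, with C3-C7 measuring 1.48 Å in the path's last minimum.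

Now the energies. The zero is the path's first minimum, with gas-phase electronic energy. Behind structures and energies stands OrbMol v2 (a neural network potential). The step has a barrier of 4.3 kcal/mol. The blind guess of 6.0 kcal/mol for the barrier lies 1.7 kcal/mol over the calculated value. It comes with a reaction energy of -30.0 kcal/mol between the two end minima. The barrier rests on one starting conformer. The potential mimics ωB97M-V in def2-TZVPD.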